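The bonds at stake can be read from the drawing `C[C:3]#[C:1][C@H:4](C(F)(F)F)[O:5][S:2]C>>C[C:3](=[C:1]=[CH:4]C(F)(F)F)[S@@:2](C)=[O:5]`: C3-S2 is the new bond, and C4-O5 breaks. The step drawn here, read from left to right, is a [2,3]-sigmatropic rearrangement of a propargylic sulfenate to an allenyl sulfoxide.

What else has to happen along the chain of atoms between those two bonds? C4 carries the trifluoromethyl group and gives up its oxygen, while C3 carries a methyl group and takes on the sulfur. C3-C1 drops to a double bond. C1-C4 rises to a double bond. O5-S2 rises to a double bond as well, and the three carbons C3, C1 and C4 end up as an allene. At the saddle point, the reacting atoms form a ring of five atoms.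

On which geometries do the energies rest? The saddle point and the minima on both sides were optimised at B3LYP-D3(BJ)/def2-SVP, and each further level below is a single point on those geometries. Here the level is B3LYP-D3(BJ)/def2-SVP in the gas phase, energies are told in electronic energy and a barrier is measured from the minimum at the reactant end of the path, save where something else is named.

How high is the saddle point, and where does the product end lie? The calculation gives a 19.1 kcal/mol barrier at B3LYP-D3(BJ)/def2-SVP in the gas phase, in electronic energy, above the minimum at the reactant end of the path. For the step as a whole it has a reaction energy of 6.8 kcal/mol at B3LYP-D3(BJ)/def2-SVP in the gas phase, in electronic energy, between the minima at the two ends of the path.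

What becomes of these two numbers when the basis set is exchanged and the name of the functional stays? This single point yields a 13.5 kcal/mol barrier at B3LYP-D3(BJ)/def2-TZVP//B3LYP-D3(BJ)/def2-SVP in the gas phase, in electronic energy, above the minimum at the reactant end of the path. The two ends are separated by a reaction energy of -7.2 kcal/mol at B3LYP-D3(BJ)/def2-TZVP//B3LYP-D3(BJ)/def2-SVP in the gas phase, in electronic energy, between the minima at the two ends of the path. With B3LYP-D3(BJ)/def2-SVP as the reference, B3LYP-D3(BJ)/def2-TZVP//B3LYP-D3(BJ)/def2-SVP gives a barrier, counted from the minimum at the reactant end of the path, that is 5.6 kcal/mol lower, in electronic energy in the gas phase.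

Now for a different functional, with the smaller basis set taken up ahead of the bigger one. What does M06-2X/6-31G(d) say about the step? Its answer is a 26.5 kcal/mol barrier at M06-2X/6-31G(d)//B3LYP-D3(BJ)/def2-SVP in the gas phase, in electronic energy, above the minimum at the reactant end of the path. The ends of the path stand at a reaction energy of 10.4 kcal/mol at M06-2X/6-31G(d)//B3LYP-D3(BJ)/def2-SVP in the gas phase, in electronic energy, between the minima at the two ends of the path. With B3LYP-D3(BJ)/def2-SVP as the reference, M06-2X/6-31G(d)//B3LYP-D3(BJ)/def2-SVP gives a barrier, counted from the minimum at the reactant end of the path, that is 7.4 kcal/mol higher, in electronic energy in the gas phase.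

And with M06-2X/def2-TZVP, what are the two numbers? This single point comes to a 23.3 kcal/mol barrier at M06-2X/def2-TZVP//B3LYP-D3(BJ)/def2-SVP in the gas phase, in electronic energy, above the minimum at the reactant end of the path. For the ends it has a reaction energy of 0.5 kcal/mol at M06-2X/def2-TZVP//B3LYP-D3(BJ)/def2-SVP in the gas phase, in electronic energy, between the minima at the two ends of the path. With B3LYP-D3(BJ)/def2-SVP as the reference, M06-2X/def2-TZVP//B3LYP-D3(BJ)/def2-SVP gives a barrier, counted from the minimum at the reactant end of the path, that is 4.2 kcal/mol higher, in electronic energy in the gas phase.

What remains is ωB97M-V/def2-TZVP: which barrier and which reaction energy belong to it? The saddle point lies at a 21.4 kcal/mol barrier at ωB97M-V/def2-TZVP//B3LYP-D3(BJ)/def2-SVP in the gas phase, in electronic energy, above the minimum at the reactant end of the path. The product end comes with a reaction energy of -2.6 kcal/mol at ωB97M-V/def2-TZVP//B3LYP-D3(BJ)/def2-SVP in the gas phase, in electronic energy, between the minima at the two ends of the path. With B3LYP-D3(BJ)/def2-SVP as the reference, ωB97M-V/def2-TZVP//B3LYP-D3(BJ)/def2-SVP gives a barrier, counted from the minimum at the reactant end of the path, that is 2.3 kcal/mol higher, in electronic energy in the gas phase.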